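The forecaster thought of the left-hand molecule in `C[N+:2](=[CH2:7])[CH2-:1].Clc1ccc(C[C:4]#[CH:6])cc1>>C[N:2]1[CH2:7][CH:6]=[C:4](Cc2ccc(Cl)cc2)[CH2:1]1` as a very reactive species, with a methyl group on N2 and nothing on its carbon ends to settle it. The step drawn here, read from left to right, is a 1,3-dipolar cycloaddition of an azomethine ylide to an alkyne. Partner A is `[CH2:7]=[N+:2]([CH2-:1])C`, which bears C1, N2 and C7, and partner B is `[CH:6]#[C:4]Cc1ccc(Cl)cc1`, which bears C4 and C6.

Start with what the drawing shows. N2 carries a methyl group and sits between C1 and C7. C6 bears a hydrogen, and C4 bears the methylene group that leads to the chlorophenyl ring. Two new bonds are drawn, C7-C6 and C1-C4, and with them a ring of five atoms closes: N2, C1, C4, C6 and C7. C7-N2 drops to a single bond, and C4 and C6 stay joined by a double bond in the product.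

The forecaster reasoned that partner A, with no stabilising group, should react readily with a simple triple bond. It reasoned that the barrier should therefore be low. It judged partner B a plain alkyne with a benzylic alkyl group, and it thought that the climb should be a little steeper than for the most activated triple bonds. The forecaster reasoned that partner A should offer two equal ends and that any difference between the new bonds should come from partner B. It thought that C6, with only its hydrogen, should be the easier end to reach and that C4 should resist early bonding under its benzylic group. It expected C7-C6 to be the shorter of the two forming bonds at the transition state and C1-C4 the longer. The forecaster concluded that a strongly exothermic ring closure with a low barrier and long forming bonds should have an early transition state.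

Now to the energies: here the level is ωB97M-V/def2-TZVP//B3LYP-D3(BJ)/def2-SVP in the gas phase, energies are told in electronic energy and a barrier is measured from the separated molecules, save where something else is named. The step as a whole comes with a -88.2 kcal/mol reaction energy between the separate, relaxed molecules of the two sides, in electronic energy at ωB97M-V/def2-TZVP//B3LYP-D3(BJ)/def2-SVP in the gas phase. The climb to the saddle point is a barrier that comes to 4.5 kcal/mol above the complex of the two partners, in electronic energy at ωB97M-V/def2-TZVP//B3LYP-D3(BJ)/def2-SVP in the gas phase. The same saddle point presents a barrier that comes to -1.5 kcal/mol above the separated molecules, in electronic energy at ωB97M-V/def2-TZVP//B3LYP-D3(BJ)/def2-SVP in the gas phase. The blind forecast of 12.0 kcal/mol for the barrier in electronic energy above the separated molecules at ωB97M-V/def2-TZVP//B3LYP-D3(BJ)/def2-SVP in the gas phase was 13.5 kcal/mol too high. The separated molecules first bind to a complex that lies 6.0 kcal/mol below them; the saddle point lies above that complex and below the separated molecules: hence the minus sign.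

The optimised saddle point has a single imaginary frequency of 283i cm-1. Next comes the cost of getting each partner into its shape at that point. The electronic distortion energy of partner A at B3LYP-D3(BJ)/def2-SVP in the gas phase, 3.9 kcal/mol, is smaller than that of partner B, 6.1 kcal/mol. Against that cost stands an electronic interaction energy of -14.3 kcal/mol between the two distorted partners at the transition state at B3LYP-D3(BJ)/def2-SVP in the gas phase. On the frontier orbitals of the two molecules, the gap from the HOMO of partner A to the LUMO of partner B at B3LYP-D3(BJ)/def2-SVP, 3.5 eV, is smaller than the gap from the HOMO of partner B to the LUMO of partner A at B3LYP-D3(BJ)/def2-SVP, 6.6 eV. A look at the charges comes next, and for those and for the bonds, by bond order is meant the Wiberg bond order in the IAO basis, by charge the IAO charge, at B3LYP-D3(BJ)/def2-SVP. Charge moves between the molecules on the way up: partner A has given up 0.13 e of charge at the transition state, and partner B has taken up 0.13 e of charge at the transition state.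

Then the two forming bonds, one at a time. The optimised structure has C7-C6 at 2.53 Å at the transition state, and the forecast of 2.20 Å for C7-C6 was 0.33 Å too short. On the other side of the new ring stands C1-C4 at 2.51 Å. The forecast of 2.35 Å for C1-C4 was 0.16 Å too short. The finished ring has C7-C6 at 1.50 Å at the product end of the path and C1-C4 at 1.51 Å.

Lengths alone leave open how much bonding is there, so the bond orders are the next thing to read. The new contacts carry a bond order of 0.20 for C7-C6 at the transition state and a bond order of 0.19 for C1-C4. In the same structure the bonds of the old framework carry a bond order of 1.36 for C7-N2, a bond order of 2.66 for C6-C4 and a bond order of 1.35 for N2-C1. Along the path the bonds change in one stage. At the transition state, C7-C6 and C1-C4 are about equally far along. On average the two forming bonds stand at 18% of their change in bond order at the transition state. The blind forecast that the transition state would be early holds: the saddle point is early.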